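In the diene `[CH2:2]=[CH:7][C:4](=[CH2:3])Cl` a chlorine atom sits on C4, an inner carbon, while the methylene ends C2 and C3 carry hydrogen alone. In the partner `[CH2:5]=[CH:9]C=O` the aldehyde group sits on C9, and C5 is a plain methylene end.

Which bonds must change to reach `O=C[C@H:9]1[CH2:2][CH:7]=[C:4](Cl)[CH2:3][CH2:5]1`? C2-C9 forms and C3-C5 forms, so a ring closes. C2-C7, C4-C3 and C9-C5 each drop to a single bond, and C7-C4 rises to a double bond. The reacting atoms form a ring of six atoms at the transition state, which the calculation has as endo, with the diene s-cis.

How high is the saddle point, and counted from where? A convention comes before any number: barriers are counted from the separated molecules; unless something else is named they are given in electronic energy, in the gas phase, at ωB97M-V/def2-TZVP//B3LYP-D3(BJ)/def2-SVP. In that convention the step has a barrier of 17.0 kcal/mol in electronic energy above the separated molecules at ωB97M-V/def2-TZVP//B3LYP-D3(BJ)/def2-SVP in the gas phase.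

What does the climb amount to from another starting point? For that count the calculation finds a barrier of 15.6 kcal/mol in electronic energy above the complex of the two partners at ωB97M-V/def2-TZVP//B3LYP-D3(BJ)/def2-SVP in the gas phase.

How far apart do the two zeros lie at the level that gave the geometries? There, the barrier in electronic energy at B3LYP-D3(BJ)/def2-SVP in the gas phase counted from the complex of the two partners and that counted from the separated molecules lie 0.2 kcal/mol apart, which counts as about the same. One caution: in a basis of this size each partner borrows the other's basis functions once the two are close, which lowers the complex and the transition state by a few kcal/mol against the separated molecules (basis-set superposition).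

What do the other levels make of the same geometries? Set side by side, keeping the structures of the saddle point and of the minima on both sides as B3LYP-D3(BJ)/def2-SVP gave them, the barrier in electronic energy above the separated molecules in the gas phase is 9.8 kcal/mol at B3LYP-D3(BJ)/def2-SVP, 9.4 kcal/mol at B3LYP-D3(BJ)/6-31G(d), 13.5 kcal/mol at B3LYP-D3(BJ)/def2-TZVP, 14.4 kcal/mol at M06-2X/6-311+G(d,p) and 17.0 kcal/mol at ωB97M-V/def2-TZVP.

How does each of them stand against the geometry's own level? With the other double-zeta basis, in electronic energy in the gas phase, the change from B3LYP-D3(BJ)/def2-SVP to B3LYP-D3(BJ)/6-31G(d)//B3LYP-D3(BJ)/def2-SVP moves the barrier, counted from the separated molecules, by 0.4 kcal/mol, which counts as about the same. For the triple-zeta basis with the same functional, in electronic energy in the gas phase, the change from B3LYP-D3(BJ)/def2-SVP to B3LYP-D3(BJ)/def2-TZVP//B3LYP-D3(BJ)/def2-SVP raises the barrier, counted from the separated molecules, by 3.7 kcal/mol. For the other functional, in electronic energy in the gas phase, the change from B3LYP-D3(BJ)/def2-SVP to M06-2X/6-311+G(d,p)//B3LYP-D3(BJ)/def2-SVP raises the barrier, counted from the separated molecules, by 4.7 kcal/mol.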